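I start with what the forecaster could see. It had the drawn structures, the list of bonds that change, the level, the medium and the question. It saw no energy, no length and no bond order from the calculation.

The reactant is `C[NH:3][C@H:7](N)[CH2:2][CH:4]=O`. I walk along the chain. N3 carries a methyl group and sits on C7. C7 also carries a second amino group. C7 is joined to C2, a methylene carbon, and C2 is joined to C4, the aldehyde carbon. The products are `N[CH:7]=[CH2:2]` and `C[NH:3][CH:4]=O`. I read off the changes. N3-C4 forms. C2-C4 breaks. C7-N3 breaks. The C7-C2 bond rises to a double bond. Four atoms do the work: N3, C7, C2 and C4. They close a ring of four atoms at the transition state.

Now the forecast. The forecaster reasoned that a shift through four centres would be costly, because the orbital overlap in such a ring should be poor. It thought the amino group on C7 would steady positive charge there as N3 departs. It reasoned that the carbonyl carbon would accept N3 readily and that a strongly downhill reaction should help as well. The forecaster concluded that these three features should bring the barrier below that of a bare alkyl case. On the geometry, it expected C2-C4 to be stretched well past a normal single bond yet still short of broken. It expected C7-N3 to be elongated too, slightly less than C2-C4. The forecaster pictured N3-C4 as already forming at that point. With both breaking bonds partly stretched and the new bond partly made, it judged that the transition state would be neither reactant-like nor product-like.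

I turn to the calculation, and I take the geometry before anything else. I commit to one bond at a time. The carbon-carbon bond that must go begins as C2-C4 at 1.51 Å at the reactant end of the path. The optimised saddle point has C2-C4 at 1.67 Å at the transition state. The forecast of 2.05 Å for C2-C4 was 0.38 Å too long.

Next the bond from C7 to the departing nitrogen. In the starting minimum I find C7-N3 at 1.46 Å at the reactant end of the path. At the top of the path comes C7-N3 at 2.13 Å at the transition state. On this length, the forecast of 1.95 Å for C7-N3 was 0.18 Å too short.

The new bond is left. The saddle point shows N3-C4 at 1.58 Å, and the path ends with N3-C4 at 1.36 Å at the product end of the path.

What moves at the top? The structure has a single imaginary frequency of 387i cm-1. Within that mode, C7-N3 makes up 73% of the stretching of the three forming and breaking bonds in the imaginary mode.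

Lengths are one gauge. I want a second one, and it needs a definition: by bond order is meant the Wiberg bond order in the IAO basis, by charge the IAO charge, at B3LYP-D3(BJ)/def2-SVP. Bond by bond, then. N3-C4 has made 61% of its change in bond order at the transition state. C7-N3 has made 67% of its change in bond order. C2-C4 has made 25% of its change in bond order. I set the two breaking bonds side by side: the bond order of C2-C4 at the transition state, 0.75, is larger than that of C7-N3, 0.33. As for the sequence, along the path C7-N3 changes before C2-C4, and along the path N3-C4 and C7-N3 change together. The path has a single stage.

Where does that put the saddle point on the way from reactant to products? On average the three forming and breaking bonds stand at 51% of their change in bond order at the transition state. Regarding its position, the blind forecast that the transition state would be central holds: the transition state is central.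

Only the energies remain. The convention comes before them: the level is ωB97M-V/def2-TZVP//B3LYP-D3(BJ)/def2-SVP in the gas phase and the energies are given in electronic energy, unless something else is named; a barrier is counted from the minimum at the reactant end of the path. From end to end the step has a reaction energy of -3.5 kcal/mol in electronic energy between the minima at the two ends of the path at ωB97M-V/def2-TZVP//B3LYP-D3(BJ)/def2-SVP in the gas phase. Now the climb. A check with another functional yields a 46.6 kcal/mol barrier in electronic energy above the minimum at the reactant end of the path at M06-2X/def2-TZVP//B3LYP-D3(BJ)/def2-SVP in the gas phase. The value to judge is a 46.4 kcal/mol barrier in electronic energy above the minimum at the reactant end of the path at ωB97M-V/def2-TZVP//B3LYP-D3(BJ)/def2-SVP in the gas phase. For the height, the blind forecast of 38.0 kcal/mol for the barrier in electronic energy above the minimum at the reactant end of the path at ωB97M-V/def2-TZVP//B3LYP-D3(BJ)/def2-SVP in the gas phase was 8.4 kcal/mol too low.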